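In `C/[N:7]=[C:8](C)/[CH:5]=[C:1](/C)[O:3][C:9](=O)c1cccnc1>>C[N:7](/[C:8](C)=[CH:5]\[C:1](C)=[O:3])[C:9](=O)c1cccnc1`, N7 carries a methyl group and is double-bonded to C8, which bears a second methyl group. C5 carries one hydrogen and links C8 to C1, which bears a third methyl group and O3. O3 holds the acyl carbon C9, and C9 carries the carbonyl oxygen and a pyridine ring.

As drawn, from left to right, this step is a 1,5-shift of an acyl group from oxygen to nitrogen.

Which bonds change? N7-C9 forms and O3-C9 breaks. C8-C5 rises to a double bond and C1-O3 rises to a double bond. N7-C8 drops to a single bond and C5-C1 drops to a single bond.

What should this cost? The forecaster reasoned that the imine nitrogen would be a moderate nucleophile. It expected the pyridine ring to help the attack on C9. The forecaster argued that a partly tetrahedral C9 would cost energy. It also thought that the conjugated chain would have to twist for N7 to reach C9. The forecaster judged that the gas phase would offer nothing to stabilise separated charge.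

Where should the step lead? The forecaster reasoned that the product would trade an enol ester and an imine for a ketone and an amide, two stronger groups. It expected extra push-pull delocalisation in the conjugated enaminone. The forecaster thought that sharing the nitrogen lone pair with the enone would reduce the amide gain, but it still expected a downhill step.

How high is the saddle point? Energies are given in electronic energy at ωB97M-V/def2-TZVP//B3LYP-D3(BJ)/def2-SVP in the gas phase, unless something else is named, and a barrier is counted from the reactant at its lowest located minimum. The calculation gives a barrier of 6.7 kcal/mol in electronic energy above the reactant at its lowest located minimum at ωB97M-V/def2-TZVP//B3LYP-D3(BJ)/def2-SVP in the gas phase. The blind forecast of 27.0 kcal/mol for the barrier in electronic energy above the reactant at its lowest located minimum at ωB97M-V/def2-TZVP//B3LYP-D3(BJ)/def2-SVP in the gas phase lies 20.3 kcal/mol over the calculated value.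

From which point is the climb counted? The minimum at the reactant end of the path is a starting point of its own, and the step has a barrier of 6.7 kcal/mol in electronic energy above the minimum at the reactant end of the path at ωB97M-V/def2-TZVP//B3LYP-D3(BJ)/def2-SVP in the gas phase.

What do other levels give for the same saddle point? On the geometries optimised at B3LYP-D3(BJ)/def2-SVP, the saddle point's and those of the minima on both sides, the barrier in electronic energy above the reactant at its lowest located minimum in the gas phase comes to 5.6 kcal/mol at B3LYP-D3(BJ)/def2-SVP, 7.4 kcal/mol at M06-2X/def2-TZVP, 5.9 kcal/mol at ωB97X-D/6-311+G(d,p), 6.7 kcal/mol at ωB97X-D/def2-TZVP and 6.7 kcal/mol at ωB97M-V/def2-TZVP.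

How far does each stand from the level of the geometries? In electronic energy in the gas phase, the change from B3LYP-D3(BJ)/def2-SVP to M06-2X/def2-TZVP//B3LYP-D3(BJ)/def2-SVP raises the barrier, counted from the reactant at its lowest located minimum, by 1.8 kcal/mol. Next comes the triple-zeta partner of the remaining pair: in electronic energy in the gas phase, the change from B3LYP-D3(BJ)/def2-SVP to ωB97X-D/def2-TZVP//B3LYP-D3(BJ)/def2-SVP raises the barrier, counted from the reactant at its lowest located minimum, by 1.1 kcal/mol. For the other basis, in electronic energy in the gas phase, the change from B3LYP-D3(BJ)/def2-SVP to ωB97X-D/6-311+G(d,p)//B3LYP-D3(BJ)/def2-SVP moves the barrier, counted from the reactant at its lowest located minimum, by 0.4 kcal/mol, which counts as about the same.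

What does a surrounding continuum do to the climb? The nonpolar case comes in two models: going from the gas phase to a conductor-like polarizable continuum model of toluene at B3LYP-D3(BJ)/def2-SVP, in electronic energy, lowers the barrier, counted from the reactant at its lowest located minimum, by 1.3 kcal/mol, and going from the gas phase to the SMD (solvation model based on density) continuum model of toluene at B3LYP-D3(BJ)/def2-SVP, in electronic energy, lowers the barrier, counted from the reactant at its lowest located minimum, by 1.3 kcal/mol. The polar case also comes in two: going from the gas phase to a conductor-like polarizable continuum model of acetonitrile at B3LYP-D3(BJ)/def2-SVP, in electronic energy, lowers the barrier, counted from the reactant at its lowest located minimum, by 2.5 kcal/mol, and going from the gas phase to the SMD (solvation model based on density) continuum model of acetonitrile at B3LYP-D3(BJ)/def2-SVP, in electronic energy, lowers the barrier, counted from the reactant at its lowest located minimum, by 2.4 kcal/mol.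

Where, then, does the step end? The path has a reaction energy in electronic energy between the minima at the two ends of the path at ωB97M-V/def2-TZVP//B3LYP-D3(BJ)/def2-SVP in the gas phase that comes to -5.9 kcal/mol. The geometry's level has a reaction energy in electronic energy between the minima at the two ends of the path at B3LYP-D3(BJ)/def2-SVP in the gas phase that comes to -6.5 kcal/mol. The two sides show a reaction energy in electronic energy between the separate, relaxed molecules of the two sides at ωB97M-V/def2-TZVP//B3LYP-D3(BJ)/def2-SVP in the gas phase that comes to -8.5 kcal/mol. The blind forecast of -16.0 kcal/mol for the reaction energy in electronic energy between the separate, relaxed molecules of the two sides at ωB97M-V/def2-TZVP//B3LYP-D3(BJ)/def2-SVP in the gas phase lies 7.5 kcal/mol under the calculated value.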